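What does the saddle point between this ring and this alkyne look like, and how high does it stand? The reaction as drawn: `C[c:1]1nc[cH:3][n:4][n:5]1.CO[C:2]#[C:7]C>>CO[c:2]1[c:1](C)nc[cH:3][c:7]1C.[N:4]#[N:5]`. As drawn, from left to right, this step is a Diels-Alder reaction of a triazine or pyridazine with an alkyne in which dinitrogen leaves in the same kinetic step. From the saddle point the path followed at this level leads down to the aromatic ring and dinitrogen and passes the bicyclic adduct's geometry without stopping at a minimum.

Start with the drawing. Here partner A is `C[c:1]1nc[cH:3][n:4][n:5]1`, which bears C1, C3, N4 and N5, and partner B is `C[C:7]#[C:2]OC`, which bears C2 and C7. Partner A is a six-membered ring with three nitrogens. N4 and N5 are bonded to each other, C1 carries a methyl group and is bonded to N5, and C3 carries a hydrogen and is bonded to N4. In partner B, a triple bond joins C2, which carries the methoxy group, to C7, which carries a methyl group. Two bonds form, C1-C2 and C3-C7. Two break, C1-N5 and N4-C3. So N4 and N5 leave as dinitrogen, and C2 and C7 end up in a new six-membered ring with one nitrogen.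

Questions for myself. Are the two new carbon-carbon contacts equal in length at the saddle point? Have the two ring bonds to nitrogen stretched by then? Which orbital pairing between the partners lies closer? What does it cost to bend each partner into shape?

Contacts: in the optimised structure, C1-C2 at the transition state, 2.38 Å, is longer than C3-C7, 2.03 Å. For the ring bonds on their way out, C1-N5 at the transition state, 1.38 Å, and N4-C3, 1.39 Å, are about the same. The reactant end has a C1-N5 distance of 1.34 Å at the reactant end of the path and an N4-C3 distance of 1.33 Å.

Note on terms: charges are IAO charges and bond orders are Wiberg bond orders in the IAO basis, at B3LYP-D3(BJ)/def2-SVP. In those terms, the bond order of C3-C7 at the transition state, 0.42, is larger than that of C1-C2, 0.24, and the bond order of C1-N5 at the transition state, 1.26, and that of N4-C3, 1.23, are about the same. Where does this structure lie between reactant and product? The four forming and breaking bonds have made 19% of their change in bond order on average at the transition state, and the transition state is early.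

What moves in the mode that crosses the saddle point? The structure has a single imaginary frequency of 500i cm-1. Of the stretching of the four forming and breaking bonds in the imaginary mode, C3-C7 makes up 62%, and of the stretching of the four forming and breaking bonds in the imaginary mode, C1-C2 makes up 35%.

Now the sequence. Along the path C1-N5 lags behind C3-C7, and along the path N4-C3 lags behind C1-C2. Along the path N4-C3 and C1-N5 change together. As for the whole route, the path runs in two stages through a single transition state, with no minimum between them.

Orbitals next: the gap from the HOMO of partner A to the LUMO of partner B at B3LYP-D3(BJ)/def2-SVP, 7.9 eV, is larger than the gap from the HOMO of partner B to the LUMO of partner A at B3LYP-D3(BJ)/def2-SVP, 4.0 eV.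

Now the energies. Unless something else is named, an energy here is a free energy (low modes after Grimme, 1 atm) at ωB97M-V/def2-TZVP on geometries from B3LYP-D3(BJ)/def2-SVP in the gas phase, and a barrier is counted from the separated molecules. And the cost of bending? In the calculation, the 21.8 kcal/mol of electronic energy to distort partner A, the 17.4 kcal/mol of electronic energy to distort partner B and the electronic interaction energy of -18.3 kcal/mol between them add up to the barrier of 20.9 kcal/mol in electronic energy above the separated molecules at B3LYP-D3(BJ)/def2-SVP in the gas phase.

For the height of the step itself, the calculation has a barrier of 41.1 kcal/mol in free energy (low modes after Grimme, 1 atm) above the separated molecules at ωB97M-V/def2-TZVP//B3LYP-D3(BJ)/def2-SVP in the gas phase. Where does the step end? It closes with a reaction energy in free energy (low modes after Grimme, 1 atm) between the separate, relaxed molecules of the two sides at ωB97M-V/def2-TZVP//B3LYP-D3(BJ)/def2-SVP in the gas phase that comes to -101.2 kcal/mol.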